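Which bonds have to be made and which broken can be read from the labels in `Cl[C:2]#[N+:6][O-:7].c1coc([CH:9]=[O:4])n1>>Cl[C:2]1=[N:6][O:7][C@H:9](c2ncco2)[O:4]1`. As drawn, from left to right, this step is a 1,3-dipolar cycloaddition of a nitrile oxide to a carbonyl group. Two bonds form, C2-O4 and O7-C9, and no bond breaks outright. C2-N6 drops to a double bond, and O4-C9 drops to a single bond.

In the nitrile oxide `[O-:7][N+:6]#[C:2]Cl`, chlorine is bonded to C2, C2 is triple-bonded to N6, and N6 is bonded to O7. N6 carries a formal positive charge and O7 a formal negative charge. Its partner `[O:4]=[CH:9]c1ncco1` is an aldehyde: C9 bears one hydrogen and is double-bonded to O4. The third substituent on C9 is an oxazole ring, joined through the ring carbon that lies between the ring oxygen and the ring nitrogen. The atoms of that ring carry no labels, and none of its bonds is among those that change.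

The new bonds join the carbon of the nitrile oxide, C2, to the carbonyl oxygen O4, and the oxygen of the nitrile oxide, O7, to the carbonyl carbon C9. At the saddle point the reacting atoms form a ring of five atoms.

The product `Cl[C:2]1=[N:6][O:7][C@H:9](c2ncco2)[O:4]1` contains a new five-membered ring, running C2, N6, O7, C9, O4, and it carries no formal charges. C2 now bears chlorine, O4 and a double bond to N6. C9 now bears hydrogen, the oxazole ring, O4 and O7, with one configuration drawn at this carbon.

Both barriers are electronic energies in the gas phase, counted from the separated molecules, on geometries from B3LYP-D3(BJ)/def2-SVP. 11.7 kcal/mol at B3LYP/def2-SVP, 6.6 kcal/mol at B3LYP-D3(BJ)/def2-SVP: this step's barrier moves by -5.1 kcal/mol between the two. The 42 steps of its class computed alike show -5.4 kcal/mol in the median for that change, eight of ten between -6.5 kcal/mol and -4.8 kcal/mol: this step lies inside that span. Add the class's median to a barrier at B3LYP/def2-SVP: in eight of ten or more of these steps the sum lay within 1.1 kcal/mol of the barrier at B3LYP-D3(BJ)/def2-SVP; on a next step of the class allow for as much. For this step the sum is 6.3 kcal/mol and the barrier at B3LYP-D3(BJ)/def2-SVP 6.6 kcal/mol: 0.3 kcal/mol apart, within the allowance; without the median added the miss is 5.1 kcal/mol; this step is itself among the 42 steps counted.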